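Read from the structures as drawn, the step `Fc1ccccc1[C@@H:5]([CH:8]=[CH2:3])[O:4][C:9](C(F)(F)F)=[NH:1]>>Fc1ccccc1/[CH:5]=[CH:8]/[CH2:3][NH:1][C:9](C(F)(F)F)=[O:4]` places two substituents beside the reacting atoms. C5 carries a phenyl ring with fluorine on the ring carbon next to the point of attachment, along with one hydrogen, and it is bonded to O4 and to the vinyl carbon C8. C9 carries a trifluoromethyl group, is doubly bonded to N1 and is singly bonded to O4. C3 is the terminal methylene carbon of the vinyl group, and N1 bears one hydrogen. On the right-hand side N1-C3 forms and O4-C5 breaks; C9-O4 rises to a double bond, N1-C9 drops to a single bond, C5-C8 rises to a double bond and C8-C3 drops to a single bond. The step drawn here, read from left to right, is a [3,3]-sigmatropic rearrangement of an allylic imidate to an amide (the Overman type).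

The saddle point and the minima on both sides were optimised at B3LYP-D3(BJ)/def2-SVP in the gas phase; every other level below is a single point on those structures. At the saddle point the reacting atoms N1, C9, O4, C5, C8 and C3 form a ring of six atoms, in a chair shape. How high is the barrier at the level of the geometry, and how far does the number differ at each of the other levels? Unless something else is named, an energy here is an electronic energy at B3LYP-D3(BJ)/def2-SVP in the gas phase and a barrier is counted from the reactant at its lowest located minimum.

Consider what a change of level does to the barrier: from B3LYP-D3(BJ)/def2-SVP to B3LYP/6-31G(d)//B3LYP-D3(BJ)/def2-SVP the barrier, counted from the reactant at its lowest located minimum, moves by 0.1 kcal/mol: the two values count as about the same; both barriers are in electronic energy in the gas phase. For the second single-point level, from B3LYP-D3(BJ)/def2-SVP to B3LYP-D3(BJ)/6-31G(d)//B3LYP-D3(BJ)/def2-SVP the barrier, counted from the reactant at its lowest located minimum, falls by 1.8 kcal/mol; both barriers are in electronic energy in the gas phase.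

How high is the climb itself at each level? In the calculation, keeping the structures of the saddle point and of the minima on both sides as B3LYP-D3(BJ)/def2-SVP gave them, the barrier in electronic energy above the reactant at its lowest located minimum in the gas phase is 27.7 kcal/mol at B3LYP-D3(BJ)/def2-SVP, 27.6 kcal/mol at B3LYP/6-31G(d) and 25.9 kcal/mol at B3LYP-D3(BJ)/6-31G(d).

Now the reaction energies. For the step as drawn, the calculation finds a reaction energy of -23.0 kcal/mol in electronic energy between the reactant and the product, each at its lowest located minimum at B3LYP-D3(BJ)/def2-SVP in the gas phase. The first single-point level yields a reaction energy of -22.9 kcal/mol in electronic energy between the reactant and the product, each at its lowest located minimum at B3LYP/6-31G(d)//B3LYP-D3(BJ)/def2-SVP in the gas phase. The second yields a reaction energy of -21.5 kcal/mol in electronic energy between the reactant and the product, each at its lowest located minimum at B3LYP-D3(BJ)/6-31G(d)//B3LYP-D3(BJ)/def2-SVP in the gas phase.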